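How do the bonds change in `C/[C:7]([C:5](=[O:4])[N:9](C)C)=[CH:1]\N>>C[C:7](=[C:5]=[O:4])[C@@H:1](N)[N:9](C)C`, and how high is the barrier of this step?

The bond to make is N9-C1, and the bond to break is N9-C5. The steps of one class all share one pattern of changing bonds between the same elements; in this step a carbon-nitrogen bond forms, a carbon-nitrogen bond breaks, a carbon-carbon single bond becomes a double bond and a carbon-carbon double bond becomes a single bond; the members are steps that start from one molecule, taken from two public data sets and computed anew. The sorting looks at the changing bonds and at which of them share an atom, at nothing beyond in the molecule; the members hold up to 9 non-hydrogen atoms.

Start with the reactant, an open-chain molecule with no ring as drawn. Its branching atom is C7, which bears a methyl group, a double bond to C1 and a single bond to C5. C1 bears one hydrogen and an amino group. C5 is the carbonyl carbon of a dimethylamide group: it holds O4 by a double bond and N9 by a single bond, and N9 carries two methyl groups. C1 and C5 both stand on C7 and share no bond, so N9 and C1 begin three bonds apart. At the saddle point N9, C5, C7 and C1 form a ring of four atoms, and O4 lies outside it. C7-C1 drops to a single bond, and C5-C7 rises to a double bond. The product is a ketene, with C5 now bearing just C7 and O4. C1 is a new stereocentre, bearing hydrogen, the amino group, the dimethylamino group and C7.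

The two barriers told here count from the minimum at the reactant end of the path; in this class one molecule passes through the saddle point; all at B3LYP-D3(BJ)/def2-SVP in the gas phase, the geometries and harmonic frequencies too. Vibrations keep half a quantum each even at absolute zero: the zero-point energy; its change on the way to the saddle point goes into the barrier. In electronic energy the barrier is 39.1 kcal/mol, with zero-point energy 38.0 kcal/mol: this step's correction comes to -1.1 kcal/mol. In the 165 steps counted for this class the median correction is -1.8 kcal/mol, four in five from -2.9 kcal/mol to -1.1 kcal/mol; this step's correction lies at the upper end of that range. For a further step of the class: its electronic barrier less 1.8 kcal/mol, margin 1.1 kcal/mol: enough in at least four of five counted steps. On this step the rule predicts 37.3 kcal/mol, the calculation finds 38.0 kcal/mol, 0.7 kcal/mol away, inside the margin.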